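Start with what the forecaster could see, and what it could not. It had the two drawn structures, the list of bonds that change, the method and the medium. It had no energy, no length and no bond order from the calculation. You are in the same position for the next few minutes, so look at the structures yourself.

The reactant is `C[N:1](C)[C:2](=[O:5])[C:9]#[C:6]O`. N1 carries two methyl groups and is joined to the carbonyl carbon C2, which bears O5. C2 is joined to C9, and C9 is triply bonded to C6, which carries the hydroxyl group. The product is `[H]/[O+]=[C-:6]\[C:9](=[C:2]=[O:5])[N:1](C)C`. What has moved? The dimethylamino group. N1-C2 breaks and N1-C9 forms, so the nitrogen steps from one carbon to its neighbour. C2, C9 and O5 now make up a ketene unit, and C6 is drawn with a negative formal charge next to a positively charged oxygen. At the saddle point the reacting atoms N1, C2 and C9 form a ring of three atoms.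

How did the forecaster get from there to its guesses? The forecaster reasoned that the lone pair on nitrogen could reach C9 while the old bond to C2 was still partly there. It thought that the product, carbene-like at C6, should be a high-energy species. A saddle point on the way to such a product should, it argued, lie late and look like the product. The forecaster inferred that the new bond would already be fairly short and that the old bond would be considerably stretched. For the barrier, it reasoned that giving up the amide's delocalisation would add to the cost. It expected the three-membered bridging arrangement on an acetylenic framework to add still further cost.

Now the calculation, beginning with geometry. Where does the nitrogen sit at the saddle point? Take the old bond, which starts as N1-C2 at 1.38 Å at the reactant end of the path. The optimised saddle point has N1-C2 at 1.60 Å at the transition state. For this breaking bond, the forecast of 1.90 Å for N1-C2 came out 0.30 Å too long. The new bond ends as N1-C9 at 1.44 Å at the product end of the path, and on the way there the saddle point shows N1-C9 at 1.68 Å at the transition state. The forecast of 1.75 Å for N1-C9 came out 0.07 Å too long, which counts as a hit.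

How far have the two bonds come in electronic terms? One convention is needed: the bond orders are of Wiberg's kind, in the IAO basis and the charges are IAO charges, at B3LYP-D3(BJ)/def2-SVP. In the three-membered ring you find an N1-C9 bond order of 0.61 at the transition state and an N1-C2 bond order of 0.67. Put on a scale from reactant to product, N1-C9 has covered 62% of the way to its product bond order, while N1-C2 has covered 46% of the way to its product bond order. For the pair, the two forming and breaking bonds have made 54% of their change in bond order on average. On the position of the saddle point along the path, the blind forecast that the transition state would be late does not hold: the saddle point is central.

The rest of the skeleton responds as well. The calculation finds a C6-C9 bond order of 1.64 at the transition state, a C2-C9 bond order of 1.30 and a C2-O5 bond order of 1.84.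

What remains is the height of the climb, and for that you need to know how energies are counted. Note that unless something else is named, an energy here is an electronic energy at ωB97M-V/def2-TZVP on geometries from B3LYP-D3(BJ)/def2-SVP in the gas phase, and a barrier is counted from the minimum at the reactant end of the path. Between its two ends the path has a reaction energy of 28.5 kcal/mol in electronic energy between the minima at the two ends of the path at ωB97M-V/def2-TZVP//B3LYP-D3(BJ)/def2-SVP in the gas phase. How high is the saddle point itself? The shift of the amino group comes with a barrier of 56.3 kcal/mol in electronic energy above the minimum at the reactant end of the path at ωB97M-V/def2-TZVP//B3LYP-D3(BJ)/def2-SVP in the gas phase. Set against that number, the blind forecast of 45.0 kcal/mol for the barrier in electronic energy above the minimum at the reactant end of the path at ωB97M-V/def2-TZVP//B3LYP-D3(BJ)/def2-SVP in the gas phase came out 11.3 kcal/mol too low.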